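What does this ketene do with the alkyne, and how high is the barrier of that step?

Let us begin with the drawing, and with what sits on each atom that will react: `Fc1c(F)c(F)c([C:10]([CH:7]=[C:1]=[O:2])=[O:5])c(F)c1F.C[C:4]#[C:8]C>>C[c:4]1[o:5][c:10](-c2c(F)c(F)c(F)c(F)c2F)[cH:7][c:1](=[O:2])[c:8]1C`. On the left, C10 is a ketone carbon. It carries O5 as its carbonyl oxygen, a pentafluorophenyl ring on one side and C7 on the other. C7 bears one hydrogen and is double-bonded to C1, and C1 is double-bonded to O2: this is the ketene end of the molecule. The other partner is a symmetric alkyne, in which C4 and C8 are joined by a triple bond and each carries one methyl group.

Now read along the chain from O5 through C10 and C7 to C1. You meet a double bond, a single bond and a double bond, with O5 and C1 at the two ends. The alkyne offers two carbons to those two ends. Its two carbons bear the same groups, so either of them can go to the oxygen and the product is the same one.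

Look at the right-hand side to see what happens. O5-C4 forms, and C1-C8 forms. Those are the two new bonds, and they close a ring. Walk round it from O5: C10, C7, C1, C8, C4, and back to O5. The product carries one six-membered ring with a single oxygen in it, and nothing has left: every atom of the two partners is still there.

The bonds in between have to change as well. C10-C7 rises to a double bond, while O5-C10 and C7-C1 each drop to a single bond. C4-C8 drops to a double bond. The pentafluorophenyl ring stands on C10 beside the ring oxygen, C7 still has its hydrogen, C4 and C8 still have their methyl groups, and O2 stands on C1 as a ring ketone.

That is all the drawing tells us, so now we turn to the height of the step.

No structure was relaxed in a solvent: each number there rests on single points at the gas-phase geometries and is set against the gas phase; energies are electronic, at B3LYP-D3(BJ)/def2-SVP, the barrier counted from the complex of the two partners; 0.5 kcal/mol or less counts as about the same. The calculation finds a barrier of 19.0 kcal/mol in the gas phase for this step. For acetonitrile, the conductor-like model lowers the barrier by 0.5 kcal/mol; SMD lowers it by 0.4 kcal/mol: both count as about the same as in the gas phase. For toluene, the conductor-like model lowers the barrier by 0.3 kcal/mol; SMD lowers it by 0.7 kcal/mol: the first counts as about the same as in the gas phase. Between the two solvents in the conductor-like model the barrier differs by 0.2 kcal/mol, which counts as about the same. Charges are IAO charges. The labelled atoms are O2, C1, C7, C10 and O5 of the ketene and C4 and C8 of the alkyne, and the bonds that change at them are O5-C4, C1-C8, C10-C7, O5-C10, C7-C1, C4-C8 and O2-C1. The labelled atoms bear about as much charge, whatever its sign, at the transition state as at the reactant end of the path. In every 100 steps computed alike whose labelled atoms bear about as much charge, signs aside, at the transition state, acetonitrile in the conductor-like model lowers the barrier in 46, raises it in 18 and leaves it about the same in 36: this step belongs to the 36 with about the same barrier; in SMD acetonitrile leaves this step's barrier about the same.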